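What has to happen to the bonds in `CCC/[CH:6]=[CH:2]/[CH2:3][N+:1](C)(C)[O-:8]>>CCC[C@H:6]([CH:2]=[CH2:3])[O:8][N:1](C)C`, and what sits at each reacting atom?

C6-O8 has to form and C3-N1 has to break. As drawn, from left to right, this step is a [2,3]-Meisenheimer rearrangement of an allylic amine oxide. Take the reactant to begin with. N1 carries a formal positive charge and holds four groups: two methyl groups, O8 and the methylene carbon C3. O8 is bonded to N1 alone and carries the formal negative charge. C3 is joined to C2, and C2 is double-bonded to C6 in a trans alkene. C6 bears one hydrogen and a propyl chain.

In the product, `[CH2:3]=[CH:2][C@@H:6](CCC)[O:8][N:1](C)C`, neither atom carries a formal charge: N1 has three bonds, to O8 and the two methyl groups, and O8 links N1 to C6. C6-C2 drops to a single bond and C2-C3 rises to a double bond. C3 is the methylene end of the new vinyl group. C6 holds four different groups: hydrogen, the propyl chain, O8 and that vinyl group, and the drawing fixes its configuration.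

Each barrier stands above the reactant at its lowest located minimum; one level serves throughout, B3LYP-D3(BJ)/def2-SVP, and the energies are electronic; every structure stays as optimised in the gas phase; a solvent model changes the energy alone. For this step a barrier of 15.1 kcal/mol in a conductor-like polarizable continuum model of acetonitrile stands beside one of 14.1 kcal/mol in the SMD (solvation model based on density) continuum model of acetonitrile; that makes a shift of -1.0 kcal/mol. Across the 89 steps counted in this class, the shift of the barrier has -1.0 kcal/mol as its median and -1.5 kcal/mol to -0.8 kcal/mol as the span of eight in ten; this step, itself counted, lies within that span. With a further step of the class in view, its barrier in the conductor-like model of acetonitrile less 1.0 kcal/mol stands for the one in the SMD model of acetonitrile; the margin that goes with the estimate is 0.5 kcal/mol, the span's greatest distance from the median; that margin is on the change of model alone. For the step at hand, 15.1 kcal/mol less 1.0 kcal/mol gives 14.1 kcal/mol, the very value computed in the SMD model of acetonitrile, to the tenth; had nothing been taken off, 1.0 kcal/mol would lie between the two. On the same geometries the more reliable ωB97M-V/def2-TZVP puts this step's gas-phase barrier 9.0 kcal/mol higher than B3LYP-D3(BJ)/def2-SVP does.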